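You asked: what does the group at the far end of the ketone do to the barrier when methanol hands two hydrogens over to it?

Start with the reaction as drawn for the first of your two ketones: `[CH3:5][OH:1].CC(C)OC[C:8](C)=[O:6]>>[CH2:5]=[O:1].CC(C)OC[C@H:8](C)[OH:6]`. The carbonyl carbon C8 carries a methyl group and a methylene carbon, and O6 is its oxygen. In methanol, C5 holds H5 and O1 holds H1. H5 moves from C5 to C8 and H1 moves from O1 to O6: H5-C8 and H1-O6 form, while H5-C5 and O1-H1 break.

In the isopropoxy member, `C[C:8](=[O:6])COC(C)C`, the methylene on C8 carries the isopropoxy group through its ether oxygen. In the (methoxycarbonyl)methyl member, `COC(=O)CC[C:8](C)=[O:6]`, the same methylene carries a second methylene that ends in the ester group. The change sits on that methylene, one carbon off the reacting atom C8.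

The forecaster reasoned that the arrival of hydride at C8 was the key step, so that a more electron-poor C8 should ease it. It expected the ether oxygen to pull electron density from the methylene and leave C8 more electrophilic. It judged the ester group too remote for a strong inductive pull. The forecaster expected the isopropoxy member to have the lower barrier, and it guessed a size for the gap.

What follows is electronic energy at ωB97M-V/def2-TZVP on geometries from B3LYP-D3(BJ)/def2-SVP in the gas phase, with each barrier counted from the separated molecules, wherever nothing else is named. The blind forecast that the isopropoxy member would have the lower barrier holds: the barrier in electronic energy above the separated molecules at ωB97M-V/def2-TZVP//B3LYP-D3(BJ)/def2-SVP in the gas phase for the (methoxycarbonyl)methyl member, 32.4 kcal/mol, is higher than that for the isopropoxy member, 31.2 kcal/mol. On the size of the gap, the blind forecast of 2.0 kcal/mol for the gap by which the isopropoxy member would lie below the other, both barriers taken in electronic energy above the separated molecules at ωB97M-V/def2-TZVP//B3LYP-D3(BJ)/def2-SVP in the gas phase, came out 0.8 kcal/mol too large, which counts as a hit. The barrier in electronic energy above the separated molecules at ωB97M-V/def2-TZVP//B3LYP-D3(BJ)/def2-SVP in the gas phase of the (methoxycarbonyl)methyl member lies 1.2 kcal/mol above that of the isopropoxy member.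

Now look at each transition state, beginning with the hydrogen that travels to the carbonyl carbon C8. The bond orders are of Wiberg's kind, in the IAO basis, at B3LYP-D3(BJ)/def2-SVP. The two members are about the same in the H5-C8 distance, the H1-O6 distance, the H5-C5 distance, the O1-H1 distance, the mean share of their change in bond order that the four forming and breaking bonds have made and the synchronicity, all at the transition state. For H5, between C5 and C8, H5-C5 and H5-C8 are about equally far along at the transition state of the isopropoxy member, and at the transition state of the (methoxycarbonyl)methyl member, H5-C5 and H5-C8 are about equally far along. Then H1, between O1 and O6: at the transition state of the isopropoxy member, H1-O6 and O1-H1 are about equally far along, and at the transition state of the (methoxycarbonyl)methyl member, H1-O6 and O1-H1 are about equally far along. As for its place on the path, the transition state is central in both members.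

Then the products: the reaction energy in electronic energy between the separate, relaxed molecules of the two sides at ωB97M-V/def2-TZVP//B3LYP-D3(BJ)/def2-SVP in the gas phase for the (methoxycarbonyl)methyl member, 8.8 kcal/mol, is higher than that for the isopropoxy member, 5.4 kcal/mol. A final pair of barriers: the barrier in electronic energy above the separated molecules at B3LYP-D3(BJ)/def2-SVP in the gas phase for the isopropoxy member, 22.0 kcal/mol, and that for the (methoxycarbonyl)methyl member, 21.7 kcal/mol, are about the same.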